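`COC(OC)/[C:3](=[N:7]\C)[C:2](C)=[N+:1]=[N-:9]`

A dimethoxymethyl group sits on C3, a methyl group on N7 and a second methyl group on C2 in the reaction as drawn: `COC(OC)/[C:3](=[N:7]\C)[C:2](C)=[N+:1]=[N-:9]>>COC(OC)[c:3]1[n:7](C)[n:9][n:1][c:2]1C`. The step drawn here, read from left to right, is a ring closure of an alpha-diazoimine to a 1,2,3-triazole.

What does the reactant hold at its reacting atoms? It is an open chain of five atoms, running N7, C3, C2, N1, N9. C3 is the imine carbon, double-bonded to N7 and singly bonded to C2. N7 is the imine nitrogen and bears the methyl group. C2 is the diazo carbon, double-bonded to N1. N1 carries the formal positive charge. N9 is the terminal nitrogen, carries the formal negative charge and has no substituent.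

Which bond is new? One bond forms in this step: N7-N9, which joins the two ends of the chain and closes a ring. No bond breaks in the drawn step.

Which drawn bonds change their order? With the product written in localised bonds, N7-C3 and C2-N1 drop to single bonds and C3-C2 rises to a double bond.

What is new in the product? The product `COC(OC)[c:3]1[c:2](C)[n:1][n:9][n:7]1C` has a five-membered ring of three nitrogens and two carbons, and it carries no formal charges. N7 now bears its methyl group as a ring nitrogen bonded to both C3 and N9, while N9 and N1 are ring nitrogens with no substituent.

Geometries from B3LYP-D3(BJ)/def2-SVP; on them electronic energies in the gas phase, barriers from the reactant at its lowest located minimum. From B3LYP/def2-SVP to B3LYP-D3(BJ)/def2-SVP this step's barrier goes from 7.2 kcal/mol to 6.5 kcal/mol: by -0.7 kcal/mol. In its class, 65 steps computed alike, the same change comes to -0.6 kcal/mol in the median and to between -1.0 kcal/mol and +0.2 kcal/mol in eight of ten: this step lies inside that span. Add the class's median to a barrier at B3LYP/def2-SVP: in eight of ten or more of these steps the sum lay within 0.8 kcal/mol of the barrier at B3LYP-D3(BJ)/def2-SVP; on a next step of the class allow for as much. On this step itself 7.2 kcal/mol with the median added gives 6.6 kcal/mol, 0.1 kcal/mol from the 6.5 kcal/mol at B3LYP-D3(BJ)/def2-SVP: within that allowance; without the median added the miss is 0.7 kcal/mol; this step is one of the 65 steps counted.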